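A three-membered ring that wants to open: that was what the forecaster thought on seeing the structures. I start where it started. The reactant is `CC(=O)[C:5]1=[N:8][NH:3]1`. The ring holds C5, N8 and N3. C5 carries the acetyl group and is drawn with a double bond to N8. N3 carries the hydrogen and is joined to both ring partners. The product is `CC(=O)[C-:5]=[N+:8]=[NH:3]`, an open chain with N8 in the middle, a formal positive charge on N8 and a formal negative charge on C5. One ring bond has to go: N3-C5 breaks.

Now the forecaster's reasoning. The forecaster judged that the small ring would place the reactant high in energy. It reasoned that the electron arrangement over the ring atoms should destabilise the reactant further. The forecaster argued that electron density would gather on C5 as the ring opens, and that the neighbouring carbonyl group could take this density up. It thought that this uptake should stabilise both the transition state and the product. The forecaster pictured the hydrogen on N3 as a spectator that would simply ride along. The forecaster concluded that the step should run strongly toward the product. From a step of that kind it inferred that the transition state would come early. The breaking bond was expected to be stretched only in part at that point. The forecaster assumed a weak ring bond, so it expected a low barrier.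

I take the geometry before anything else. My question is how long the ring bond is at each point. The optimised structures show N3-C5 at 1.40 Å at the reactant end of the path and N3-C5 at 1.91 Å at the transition state. On that distance: the forecast of 1.95 Å for N3-C5 was 0.04 Å too long, which counts as a hit.

Next I ask how the bonding itself has moved at the saddle point. One convention is needed here: the charges are IAO charges and the bond orders are of Wiberg's kind, in the IAO basis, at B3LYP-D3(BJ)/def2-SVP. The saddle point has a bond order of 0.48 for N3-C5 at the transition state and a bond order of 1.57 for N3-N8. In terms of progress, N3-C5 stands at 94% of its change in bond order. As for the course of the path, the path runs in one stage. The blind forecast that the transition state would be early does not hold: this is a late transition state.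

The charges on the two atoms that part come next. For the carbon I find C5 with a charge of 0.21 e at the reactant end of the path and C5 with a charge of 0.13 e at the transition state. For the nitrogen the analysis has N3 with a charge of -0.34 e at the reactant end of the path and N3 with a charge of -0.31 e at the transition state.

Now I need energies, and again a convention: energies are given in electronic energy at M06-2X/def2-TZVP//B3LYP-D3(BJ)/def2-SVP in the gas phase, unless something else is named, and a barrier is counted from the minimum at the reactant end of the path. I look at the two ends of the path. The opening comes with a -9.8 kcal/mol reaction energy in electronic energy between the minima at the two ends of the path at M06-2X/def2-TZVP//B3LYP-D3(BJ)/def2-SVP in the gas phase. Then the climb to the saddle point, which I check with several functionals. One of them yields a barrier of 39.0 kcal/mol in electronic energy above the minimum at the reactant end of the path at B3LYP-D3(BJ)/def2-SVP in the gas phase. A second yields a barrier of 41.4 kcal/mol in electronic energy above the minimum at the reactant end of the path at ωB97M-V/def2-TZVP//B3LYP-D3(BJ)/def2-SVP in the gas phase. The third, the reference of this text, yields a barrier of 44.3 kcal/mol in electronic energy above the minimum at the reactant end of the path at M06-2X/def2-TZVP//B3LYP-D3(BJ)/def2-SVP in the gas phase. Concerning this height, the blind forecast of 12.0 kcal/mol for the barrier in electronic energy above the minimum at the reactant end of the path at M06-2X/def2-TZVP//B3LYP-D3(BJ)/def2-SVP in the gas phase was 32.3 kcal/mol too low.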